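`O=[c:2]1[o:7][n:8][c:3]([CH2:4]CC(F)F)[o:5]1`

The question is how high the barrier of this step is and what the number becomes at other levels of theory. The reactant is a five-membered ring. C2 carries an exocyclic carbonyl oxygen and is bonded to the ring oxygens O5 and O7. O7 is bonded to N8, and C3 is bonded to both N8 and O5. C3 also bears C4, the methylene end of a three-carbon chain whose far carbon carries two fluorine atoms. In full, the reaction is `O=[c:2]1[o:7][n:8][c:3]([CH2:4]CC(F)F)[o:5]1>>O=[C:2]=[O:7].FC(F)C[CH2:4][N:8]=[C:3]=[O:5]`. As drawn, from left to right, this step is a loss of carbon dioxide from a dioxazolone to an isocyanate (the Lossen type). Read from the drawing, C4-N8 forms while C4-C3, N8-O7 and C2-O5 break, and C3-O5 and O7-C2 each rise to a double bond. The chain ends up on N8, and C2 leaves with O7 and its carbonyl oxygen as carbon dioxide.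

From the structures one would expect the barrier to be set mainly by the breaking of N8-O7 and C2-O5. The forecaster reasoned that the emerging carbon dioxide and the forming C4-N8 bond would pay part of this back in the transition state. It thought the distant difluoromethyl unit would slow the migration of C4 only slightly. The forecaster expected the reaction to release energy because a weakly bonded ring would give way to two very stable molecules. It argued that the new carbon-oxygen and carbon-nitrogen double bonds should outweigh the lost nitrogen-oxygen bond, but it was mistaken to count the carbon-nitrogen double bond as new, since C3-N8 is already double in the dioxazolone.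

For the energies, the level is ωB97M-V/def2-TZVP//B3LYP-D3(BJ)/def2-SVP in the gas phase and the energies are given in electronic energy, unless something else is named; a barrier is counted from the reactant at its lowest located minimum. The calculation gives a barrier of 41.6 kcal/mol in electronic energy above the reactant at its lowest located minimum at ωB97M-V/def2-TZVP//B3LYP-D3(BJ)/def2-SVP in the gas phase. The blind forecast of 36.0 kcal/mol for the barrier in electronic energy above the reactant at its lowest located minimum at ωB97M-V/def2-TZVP//B3LYP-D3(BJ)/def2-SVP in the gas phase came out 5.6 kcal/mol too low.

Next comes the level of theory, on the same geometries. The barrier in electronic energy above the reactant at its lowest located minimum in the gas phase, always with the saddle point and the minima on both sides as optimised at B3LYP-D3(BJ)/def2-SVP, comes to 39.1 kcal/mol at B3LYP-D3(BJ)/def2-SVP, 34.6 kcal/mol at B3LYP-D3(BJ)/def2-TZVP, 43.1 kcal/mol at M06-2X/6-311+G(d,p), 48.9 kcal/mol at M06-2X/6-31G(d) and 41.6 kcal/mol at ωB97M-V/def2-TZVP. Taken one at a time, set against B3LYP-D3(BJ)/def2-SVP, B3LYP-D3(BJ)/def2-TZVP//B3LYP-D3(BJ)/def2-SVP lowers the barrier, counted from the reactant at its lowest located minimum, by 4.5 kcal/mol, both in electronic energy in the gas phase. In the same comparison, set against B3LYP-D3(BJ)/def2-SVP, M06-2X/6-311+G(d,p)//B3LYP-D3(BJ)/def2-SVP raises the barrier, counted from the reactant at its lowest located minimum, by 4.0 kcal/mol, both in electronic energy in the gas phase. Likewise, set against B3LYP-D3(BJ)/def2-SVP, M06-2X/6-31G(d)//B3LYP-D3(BJ)/def2-SVP raises the barrier, counted from the reactant at its lowest located minimum, by 9.8 kcal/mol, both in electronic energy in the gas phase.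

There remains where the step leads. The step has a reaction energy in electronic energy between the minima at the two ends of the path at ωB97M-V/def2-TZVP//B3LYP-D3(BJ)/def2-SVP in the gas phase that comes to -38.8 kcal/mol. It also has a reaction energy in electronic energy between the minima at the two ends of the path at B3LYP-D3(BJ)/def2-SVP in the gas phase that comes to -44.1 kcal/mol. The calculation adds a reaction energy in electronic energy between the separate, relaxed molecules of the two sides at ωB97M-V/def2-TZVP//B3LYP-D3(BJ)/def2-SVP in the gas phase that comes to -36.7 kcal/mol. The blind forecast of -55.0 kcal/mol for the reaction energy in electronic energy between the separate, relaxed molecules of the two sides at ωB97M-V/def2-TZVP//B3LYP-D3(BJ)/def2-SVP in the gas phase came out 18.3 kcal/mol too low.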